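In `C[c:4]1[n:1][cH:7][cH:5][n:10][n:9]1.C[C:3](C)=[CH2:11]>>C[C@:4]12[N:1]=[CH:7][C@H:5]([N:10]=[N:9]1)[C:3](C)(C)[CH2:11]2`, a methyl group sits on C4 and a hydrogen on C5 of the ring, while C3 of the alkene carries two methyl groups and C11 two hydrogens. The step drawn here, read from left to right, is a Diels-Alder reaction of an azine with an alkene. The azine `C[c:4]1[n:1][cH:7][cH:5][n:10][n:9]1` is a six-membered ring of three nitrogen atoms, N1, N9 and N10, and three carbon atoms, C4, C5 and C7; N9 and N10 are neighbours, and C4 stands between N1 and N9. The alkene `[CH2:11]=[C:3](C)C` has its double bond between C3 and C11. The product `C[C:3]1(C)[CH2:11][C@@:4]2(C)[N:1]=[CH:7][C@@H:5]1[N:10]=[N:9]2` is a bicyclic molecule with C4 and C5 as bridgeheads, joined by three bridges of two atoms each: N1 and C7, N9 and N10, C3 and C11. Two bonds are new on the product side. C4-C11 joins the ring carbon bearing the methyl group to the methylene end of the alkene, and C5-C3 joins the ring carbon bearing hydrogen to the alkene carbon with the two methyl groups. No link between two atoms is gone. C11-C3 drops to a single bond. Each of C4-N9, C4-N1, N10-C5 and C7-C5 drops to a single bond. N9-N10 rises to a double bond, and N1-C7 rises to a double bond. A reaction energy is the difference between the separate, relaxed molecules of the two sides; the geometries come from B3LYP-D3(BJ)/def2-SVP and stay the same at both levels; the energies are electronic, in the gas phase. The reaction energy of this step is -12.5 kcal/mol at B3LYP-D3(BJ)/def2-SVP, -17.1 kcal/mol at ωB97M-V/def2-TZVP: the reaction energy shifts by -4.6 kcal/mol. Over 586 counted steps of this class, the median shift is -3.8 kcal/mol, with eight of ten between -5.1 kcal/mol and -2.7 kcal/mol; this step is among those counted and lies inside that span. For a further step of this class, the reaction energy at ωB97M-V/def2-TZVP is estimated as the one at B3LYP-D3(BJ)/def2-SVP less 3.8 kcal/mol, with a margin of 1.3 kcal/mol, that span's farthest reach from its median; that margin is on the change of level alone. Worked on this step, -12.5 kcal/mol less 3.8 kcal/mol makes -16.3 kcal/mol; the calculation at ωB97M-V/def2-TZVP has -17.1 kcal/mol, 0.8 kcal/mol away, inside the margin.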